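Which bonds have to be made in `O=C(C(F)(F)F)[C:5]#[N+:4][S-:7].C[CH:2]=[O:6]>>C[C@H:2]1[C:5](C(=O)C(F)(F)F)=[N:4][S:7][O:6]1`? You need C5-C2 and S7-O6, and neither has a partner bond that breaks outright.

The step drawn here, read from left to right, is a 1,3-dipolar cycloaddition of a nitrile sulfide to a carbonyl group. This way round is one of two ways in which these two partners could add; calculation alone does not settle which way such partners take in an experiment.

What are you looking at on the left? One molecule is `O=C([C:5]#[N+:4][S-:7])C(F)(F)F`. Its C5 is triple-bonded to N4, N4 carries the formal positive charge, and the S7 bonded to N4 carries the formal negative charge. What sits on C5? A trifluoroacetyl group, which is a ketone carbonyl bearing a trifluoromethyl group. The other molecule is acetaldehyde, `C[CH:2]=[O:6]`, where C2 bears a methyl group and a hydrogen and is double-bonded to O6.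

Which ends meet? C5 bonds to C2, and S7 bonds to O6. The C5-N4 triple bond drops to a double bond, and C2-O6 drops to a single bond. What is new in `C[C@@H:2]1[O:6][S:7][N:4]=[C:5]1C(=O)C(F)(F)F`? It has a five-membered ring of C2, C5, N4, S7 and O6, with no formal charges, and C2 now bears C5 as well as O6.

Barriers from the separated molecules, in electronic energy, in the gas phase, on geometries optimised at B3LYP-D3(BJ)/def2-SVP. -6.6 kcal/mol: by so much this step's barrier moves from B3LYP/def2-SVP, 17.8 kcal/mol, to B3LYP-D3(BJ)/def2-SVP, 11.2 kcal/mol. In its class 52 steps are computed alike, median move -7.7 kcal/mol; the middle eight tenths reach from -9.1 kcal/mol to -6.0 kcal/mol: this step lies inside that span. For a next step of this class computed alike, add the class's median to its barrier at B3LYP/def2-SVP and allow 1.7 kcal/mol either way for the barrier at B3LYP-D3(BJ)/def2-SVP: among the steps counted the allowance covered eight of ten or more. Taken as it is, this step's barrier at B3LYP/def2-SVP misses the one at B3LYP-D3(BJ)/def2-SVP by 6.6 kcal/mol; with the median added the sum reads 10.1 kcal/mol and misses by 1.1 kcal/mol: within the allowance. This step is not among the 52 steps counted.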